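At the transition state of this step, do the two carbons of the substrate's double bond carry equal shares of the new bonding?

The step in question is `O=C(NO)/[CH:4]=[CH:7]/c1nc2ccccc2o1.C1[CH:8]=[CH:1][CH:2]=[CH:5]1>>O=C(NO)[C@H:4]1[C@H:7](c2nc3ccccc3o2)[C@H:8]2C[C@@H:5]1[CH:2]=[CH:1]2`.

This is a Diels-Alder reaction.

What has to change between the two sides? Two bonds form, C7-C8 and C4-C5. C4-C7 turns into a single bond, and so do C8-C1 and C2-C5, while C1-C2 turns into a double bond. In the product, the methylene carbon of the cyclopentadiene bridges C8 and C5.

What sits on the reacting atoms? C4 bears the carbonyl carbon of an amide whose nitrogen carries a hydroxyl group. C7 bears a benzoxazole ring, joined through the ring carbon between its nitrogen and its oxygen. C8 and C5 are the two ring carbons flanking the methylene carbon. The groups on C4 and C7 differ, and that leaves two questions open: do the two forming bonds differ as well, and which partner gives electrons? Both energies and geometries rest on OrbMol v2, a neural network potential. The potential approximates ωB97M-V with def2-TZVPD. Geometries and energies both include a correction from a small network trained on related steps at the potential's target DFT level.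

How long are the forming bonds at the transition state? C7-C8 at the saddle point, 2.19 Å, and C4-C5, 2.20 Å, are about the same. Set beside them are a C7-C8 distance of 1.57 Å at the end of the path and a C4-C5 distance of 1.57 Å at the path's product end.

And how much bonding do those contacts carry? For what follows, the charges and the Wiberg bond orders were computed with GFN2-xTB. The calculation gives a bond order of 0.32 for C7-C8 at the saddle and a bond order of 0.33 for C4-C5. The bonds drawn double in the reactants show a bond order of 1.41 for C4-C7, a bond order of 1.44 for C8-C1 and a bond order of 1.44 for C2-C5. The bond drawn single between the two inner diene carbons shows a bond order of 1.42 for C1-C2.

Which partner gives electrons? The cyclopentadiene has given up electron density at the transition state, and the substrate has taken up electron density at the transition state.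

What does the step cost? For the energies, the scale is gas-phase electronic energy, from the separate molecules. The computation yields a 10.6 kcal/mol barrier for this step. The barrier comes from one starting conformer.

And where does the step finish? It closes with a reaction energy of -28.4 kcal/mol, between the separate, relaxed molecules of the two sides.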